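`CCOC(=O)[C:9]1=[N:2][C@@H:6](C)[CH2:8]1>>CCOC(=O)[C:9](/[N:2]=[CH:6]\C)=[CH2:8]`

`C[C@@H:6]1[CH2:8][C:9](CC#N)=[N:2]1>>C/[CH:6]=[N:2]\[C:9](CC#N)=[CH2:8]`

The two reactions drawn here belong to one class: read from left to right, each is a four-electron ring opening of a 1-azetine.

Both reactions start from the same four-membered ring, and the same atoms do the work in each. Going round the ring, C9 is double-bonded to N2, N2 is joined to C6, C6 to C8, and C8 back to C9. C6 carries a methyl group and a hydrogen and is a stereocentre; C8 is a plain methylene carbon. C6-C8 breaks, and that is the one bond broken; no bond forms. In the same step, C8-C9 rises to a double bond, N2-C6 rises to a double bond, and C9-N2 drops to a single bond. The ring is gone at the end. The one group that is changed sits on C9: the ethoxycarbonyl member has an ester group there, joined through its carbonyl carbon, and the cyanomethyl member has a methylene carbon bearing a cyano group. C9 is neither end of the broken bond; it is bonded directly to C8, which is one end. Each product is an open chain in which the terminal methylene carbon C8 is double-bonded to C9, C9 is singly bonded to N2, and N2 is double-bonded to C6, which carries the methyl group. The changed group stays on C9 in each product.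

No lower barrier is named where the two lie within 1.0 kcal/mol; the numbers compared are electronic energies at B3LYP-D3(BJ)/def2-SVP; the energies in both media rest on the geometries optimised in the gas phase; the two barriers have the same kind of zero: the reactant at its lowest located minimum. The ethoxycarbonyl member comes to a barrier of 37.3 kcal/mol in the gas phase, the cyanomethyl member to one of 38.5 kcal/mol; between the two lies a gap of 1.2 kcal/mol, the ethoxycarbonyl member being the lower. In a conductor-like polarizable continuum model of acetonitrile the barrier is 37.2 kcal/mol for the ethoxycarbonyl member and 38.9 kcal/mol for the cyanomethyl member, a gap of 1.7 kcal/mol with the ethoxycarbonyl member as the lower. With the change of medium the ethoxycarbonyl member's barrier moves by -0.1 kcal/mol and the cyanomethyl member's by +0.4 kcal/mol; taken as the cyanomethyl member's barrier less the ethoxycarbonyl member's, the gap is +1.2 kcal/mol in the gas phase and +1.7 kcal/mol in the conductor-like model of acetonitrile, a move of 0.5 kcal/mol. For the 399 pairs counted in this class, which 336 reactions make up, 0.4 kcal/mol is the median size of a barrier's move and 0.4 kcal/mol that of a gap's; eight of ten gaps move by 0.9 kcal/mol or less; where the gap is called in the gas phase, in 266 pairs, the order holds in the conductor-like model of acetonitrile in 248, turns in none and is too close to call in 18; this pair is among those counted. As for a further pair of this class, the gap in the conductor-like model of acetonitrile is estimated as the gap in the gas phase, plus or minus 0.9 kcal/mol in eight cases of ten; a barrier's own median move, 0.4 kcal/mol, does not exceed a gap's 0.4 kcal/mol; these numbers leave aside how near the continuum model comes to the truth. This pair's own move of the gap, 0.5 kcal/mol, lies within the 0.9 kcal/mol that covers eight cases of ten; the pair's order holds: the ethoxycarbonyl member has the lower barrier in the gas phase and in the conductor-like model of acetonitrile.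

How often such an estimate holds was counted on some computed cases of the class; for further cases it may hold less often.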